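`COCC(COC)=[S:6].C[C@@:1]1(C(F)(F)F)[O:8][O:3]1`

Look first at what is drawn, before any energy. One molecule is a thiocarbonyl compound: sulfur S6 sits on a carbon that carries two methoxymethyl groups. The other molecule holds a three-membered ring of one carbon and two oxygens. That carbon, C1, bears a methyl group and a trifluoromethyl group, and the oxygens are O8 and O3. Here is the step: `COCC(COC)=[S:6].C[C@@:1]1(C(F)(F)F)[O:8][O:3]1>>COCC(COC)=[S:6]=[O:8].C[C:1](C(F)(F)F)=[O:3]`.

The step drawn here, read from left to right, is an oxidation of a thiocarbonyl compound at sulfur to a sulfine by a dioxirane.

Which bonds change? S6-O8 forms, O8-O3 breaks and O8-C1 breaks, while O3-C1 rises to a double bond. You can see O8 leave the ring for sulfur, and C1 and O3 stay behind as a ketone.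

What would you expect from these structures alone? The forecaster reasoned that the trifluoromethyl group on C1 would pull electron density from the ring and make its oxygens more electrophilic. It reasoned that the methoxymethyl groups would slightly reduce the nucleophilicity of sulfur, but that a thiocarbonyl sulfur would still be a good nucleophile. The forecaster expected the sulfur to attack O8 readily. And the energy of the whole step? The forecaster argued that the step would trade a weak oxygen-oxygen bond for a strong carbonyl bond and a new sulfur-oxygen bond. It expected that trade to pay off handsomely in energy.

How high is the barrier, then? To put a number on it, fix the terms: here the level is ωB97M-V/def2-TZVP//B3LYP-D3(BJ)/def2-SVP in the gas phase, energies are told in electronic energy and a barrier is measured from the separated molecules, save where something else is named. The calculation gives a 4.3 kcal/mol barrier in electronic energy above the separated molecules at ωB97M-V/def2-TZVP//B3LYP-D3(BJ)/def2-SVP in the gas phase. The blind forecast of 8.0 kcal/mol for the barrier in electronic energy above the separated molecules at ωB97M-V/def2-TZVP//B3LYP-D3(BJ)/def2-SVP in the gas phase proved 3.7 kcal/mol too high.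

But which barrier do you mean? Take the kinds of energy one at a time. With the vibrational ground state included, you have a 4.3 kcal/mol barrier in electronic energy with zero-point energy above the separated molecules at ωB97M-V/def2-TZVP//B3LYP-D3(BJ)/def2-SVP in the gas phase. The next rung is a 4.5 kcal/mol barrier in enthalpy above the separated molecules at ωB97M-V/def2-TZVP//B3LYP-D3(BJ)/def2-SVP in the gas phase. Now free energy, where the calculation reports a 16.0 kcal/mol barrier in free energy (harmonic, 1 atm) above the separated molecules at ωB97M-V/def2-TZVP//B3LYP-D3(BJ)/def2-SVP in the gas phase. What about the low modes? You get a 17.5 kcal/mol barrier in free energy (low modes after Grimme, 1 atm) above the separated molecules at ωB97M-V/def2-TZVP//B3LYP-D3(BJ)/def2-SVP in the gas phase.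

What is a standard state? For a free energy of dissolved molecules, it is the reference concentration at which each species is counted. Counted that way, the calculation lands on a 14.1 kcal/mol barrier in free energy (harmonic, 1 M) above the separated molecules at ωB97M-V/def2-TZVP//B3LYP-D3(BJ)/def2-SVP in the gas phase. The companion figure is a 15.6 kcal/mol barrier in free energy (low modes after Grimme, 1 M) above the separated molecules at ωB97M-V/def2-TZVP//B3LYP-D3(BJ)/def2-SVP in the gas phase.

Where does the step lead? The path ends with a reaction energy that comes to -60.1 kcal/mol in electronic energy between the minima at the two ends of the path at ωB97M-V/def2-TZVP//B3LYP-D3(BJ)/def2-SVP in the gas phase. Beside it stands a reaction energy that comes to -51.9 kcal/mol in electronic energy between the minima at the two ends of the path at B3LYP-D3(BJ)/def2-SVP in the gas phase. Then comes a reaction energy that comes to -56.5 kcal/mol in electronic energy between the separate, relaxed molecules of the two sides at ωB97M-V/def2-TZVP//B3LYP-D3(BJ)/def2-SVP in the gas phase. The blind forecast of -55.0 kcal/mol for the reaction energy in electronic energy between the separate, relaxed molecules of the two sides at ωB97M-V/def2-TZVP//B3LYP-D3(BJ)/def2-SVP in the gas phase proved 1.5 kcal/mol too high, which counts as a hit.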